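`C/[C:7]([CH3:3])=[CH:4]/[CH:6]=[N:1]/c1ccncc1`

Reading the drawing: N1 carries a pyridine ring and stands double-bonded to C6, a carbon with one hydrogen. C6 is joined to C4, another carbon with one hydrogen, and C4 is double-bonded to C7. C7 carries two methyl groups. One of them is C3, and H3 sits on it. The step as drawn is `C/[C:7]([CH3:3])=[CH:4]/[CH:6]=[N:1]/c1ccncc1>>C[C:7](=[CH2:3])/[CH:4]=[CH:6]\[NH:1]c1ccncc1`. Across the arrow H3 goes from C3 to N1, the two ends of the chain C3, C7, C4, C6, N1. H3-N1 forms and H3-C3 breaks. C3-C7 rises to a double bond, C7-C4 drops to a single bond, C4-C6 rises to a double bond and C6-N1 drops to a single bond. The pyridine ring and the second methyl group on C7 stay as drawn on both sides. The step drawn here, read from left to right, is a [1,5] sigmatropic shift of hydrogen from a methyl group, cis to the imine carbon and facing the lone pair of nitrogen, to the nitrogen of a 1-azadiene, giving a dienamine.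

The saddle point and the minima on both sides were optimised at B3LYP-D3(BJ)/def2-SVP in the gas phase. Every other level in these notes is a single point on those structures. That leaves the open questions. How high is the barrier for carrying H3 across to N1 at the level of the geometry? What does each other level do to that number, and by how much? And where does the product end up relative to the reactant at each level?

For these notes, energies are given in electronic energy at B3LYP-D3(BJ)/def2-SVP in the gas phase and a barrier is counted from the reactant at its lowest located minimum, unless something else is named. Shifts come ahead of the barriers, one level at a time. Beginning with the dispersion term: at B3LYP-D3(BJ)/def2-SVP, in electronic energy, the D3(BJ) dispersion term moves the barrier, counted from the reactant at its lowest located minimum, by 0.6 kcal/mol: the two values count as about the same. Then a switch of both functional and basis set: with B3LYP-D3(BJ)/def2-SVP as the reference, M06-2X/6-31G(d)//B3LYP-D3(BJ)/def2-SVP gives a barrier, counted from the reactant at its lowest located minimum, that is 5.3 kcal/mol higher, in electronic energy in the gas phase. The remaining level has the functional of that one and another basis set: with B3LYP-D3(BJ)/def2-SVP as the reference, M06-2X/def2-TZVP//B3LYP-D3(BJ)/def2-SVP gives a barrier, counted from the reactant at its lowest located minimum, that is 3.2 kcal/mol higher, in electronic energy in the gas phase.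

Now the barriers themselves, in the same order of levels. Level after level on the same structures (the saddle point and the minima on both sides, from B3LYP-D3(BJ)/def2-SVP), the barrier in electronic energy above the reactant at its lowest located minimum in the gas phase reads 24.6 kcal/mol at B3LYP-D3(BJ)/def2-SVP, 25.2 kcal/mol at B3LYP/def2-SVP, 29.9 kcal/mol at M06-2X/6-31G(d) and 27.8 kcal/mol at M06-2X/def2-TZVP.

Now the two ends of the path, with `CC(C)=C/C=N/c1ccncc1` on one side and `C=C(C)/C=C\Nc1ccncc1` on the other. Starting from the level of the geometry, the calculation gives a reaction energy of 0.3 kcal/mol in electronic energy between the reactant and the product, each at its lowest located minimum at B3LYP-D3(BJ)/def2-SVP in the gas phase. Next comes a reaction energy of 0.6 kcal/mol in electronic energy between the reactant and the product, each at its lowest located minimum at B3LYP/def2-SVP//B3LYP-D3(BJ)/def2-SVP in the gas phase. After that stands a reaction energy of 3.9 kcal/mol in electronic energy between the reactant and the product, each at its lowest located minimum at M06-2X/6-31G(d)//B3LYP-D3(BJ)/def2-SVP in the gas phase. Last comes a reaction energy of -0.2 kcal/mol in electronic energy between the reactant and the product, each at its lowest located minimum at M06-2X/def2-TZVP//B3LYP-D3(BJ)/def2-SVP in the gas phase.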